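Which groups sit on the reacting atoms of `O=S(=O)(c1ccccc1)[CH:9]=[N+:1]=[N-:3].C/[CH:4]=[CH:7]\C=O>>C[C@H:4]1[N:3]=[N:1][C@@H:9](S(=O)(=O)c2ccccc2)[C@H:7]1C=O`? C9 carries a hydrogen and a phenylsulfonyl group and is bonded to N1, which is bonded to the end nitrogen N3. In the second molecule, C7 carries the aldehyde group and C4 carries a methyl group, and these two groups stand cis across the double bond C7-C4.

What happens to these atoms? C9-C7 and N3-C4 are new bonds, and a five-membered ring closes that holds N1 and N3. C7-C4 drops to a single bond, and so does C9-N1. As drawn, from left to right, this step is a 1,3-dipolar cycloaddition of a diazo compound to an alkene.

How high should the barrier be? The forecaster reasoned that the phenylsulfonyl group would pull charge from C9 and blunt its nucleophilicity. It expected the natural pairing to put C9 on C4, the carbon remote from the aldehyde. The forecaster thought that joining C9 to C7 would fight the polarization of both partners. The methyl group on C4 should also hinder the approach of N3. The forecaster concluded that these features would raise the barrier.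

How much energy should the step release? The forecaster argued that trading two pi bonds for two sigma bonds in a five-membered ring would release energy. It expected the lost conjugation of the diazo unit with the sulfonyl group and eclipsing in the ring to offset part of that gain.

What does the calculation say about the height? Unless something else is named, an energy here is an electronic energy at ωB97M-V/def2-TZVP on geometries from B3LYP-D3(BJ)/def2-SVP in the gas phase, and a barrier is counted from the separated molecules. On that footing the step has a barrier of 16.5 kcal/mol in electronic energy above the separated molecules at ωB97M-V/def2-TZVP//B3LYP-D3(BJ)/def2-SVP in the gas phase. The blind forecast of 21.0 kcal/mol for the barrier in electronic energy above the separated molecules at ωB97M-V/def2-TZVP//B3LYP-D3(BJ)/def2-SVP in the gas phase was 4.5 kcal/mol too high.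

Does that number stay put when the kind of energy changes? Zero-point energy brings a barrier of 18.0 kcal/mol in electronic energy with zero-point energy above the separated molecules at ωB97M-V/def2-TZVP//B3LYP-D3(BJ)/def2-SVP in the gas phase. Enthalpy brings a barrier of 17.2 kcal/mol in enthalpy above the separated molecules at ωB97M-V/def2-TZVP//B3LYP-D3(BJ)/def2-SVP in the gas phase.

The free energy of activation is the free energy of the saddle point minus that of the starting state, and it is the quantity that enters a rate. Here the calculation arrives at a barrier of 32.1 kcal/mol in free energy (harmonic, 1 atm) above the separated molecules at ωB97M-V/def2-TZVP//B3LYP-D3(BJ)/def2-SVP in the gas phase. With the low modes after Grimme the step has a barrier of 32.5 kcal/mol in free energy (low modes after Grimme, 1 atm) above the separated molecules at ωB97M-V/def2-TZVP//B3LYP-D3(BJ)/def2-SVP in the gas phase. The molar standard state gives a barrier of 30.2 kcal/mol in free energy (harmonic, 1 M) above the separated molecules at ωB97M-V/def2-TZVP//B3LYP-D3(BJ)/def2-SVP in the gas phase. Grimme's treatment on that standard state gives a barrier of 30.6 kcal/mol in free energy (low modes after Grimme, 1 M) above the separated molecules at ωB97M-V/def2-TZVP//B3LYP-D3(BJ)/def2-SVP in the gas phase.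

What if the count starts from the complex that the two molecules form? That minimum gives a barrier of 23.6 kcal/mol in electronic energy above the complex of the two partners at ωB97M-V/def2-TZVP//B3LYP-D3(BJ)/def2-SVP in the gas phase. Its free-energy figure is a barrier of 28.5 kcal/mol in free energy (harmonic, 1 atm) above the complex of the two partners at ωB97M-V/def2-TZVP//B3LYP-D3(BJ)/def2-SVP in the gas phase. With Grimme's low modes the step shows a barrier of 26.5 kcal/mol in free energy (low modes after Grimme, 1 atm) above the complex of the two partners at ωB97M-V/def2-TZVP//B3LYP-D3(BJ)/def2-SVP in the gas phase.

How far apart do the two zeros lie? Counted from the complex of the two partners the barrier in electronic energy at B3LYP-D3(BJ)/def2-SVP in the gas phase is 9.6 kcal/mol higher than counted from the separated molecules. The depth of the complex is no sharp number here: in a double-zeta basis close partners borrow each other's basis functions, and that lowers both the complex and the transition state by a few kcal/mol against the separated molecules.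

Where does the step lead? The path ends with a reaction energy in electronic energy between the minima at the two ends of the path at ωB97M-V/def2-TZVP//B3LYP-D3(BJ)/def2-SVP in the gas phase that comes to -27.3 kcal/mol. The geometry method gives a reaction energy in electronic energy between the minima at the two ends of the path at B3LYP-D3(BJ)/def2-SVP in the gas phase that comes to -22.3 kcal/mol. The separated species show a reaction energy in electronic energy between the separate, relaxed molecules of the two sides at ωB97M-V/def2-TZVP//B3LYP-D3(BJ)/def2-SVP in the gas phase that comes to -36.4 kcal/mol. The blind forecast of -30.0 kcal/mol for the reaction energy in electronic energy between the separate, relaxed molecules of the two sides at ωB97M-V/def2-TZVP//B3LYP-D3(BJ)/def2-SVP in the gas phase was 6.4 kcal/mol too high.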